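How high is the barrier to turning the amide in each of two molecules? The first drawing is case A, `[n:3]1[c:1](nc2c(c1N)NC(=O)CN2Cc1cccc(CN2CCCC2)c1)[C:9]([N:7]([CH2:6][CH2:8][CH3:5])[CH3:4])=[O:2]`. The second is case B, `N1C(C)(C)[C:13]([C:15]([N:10]([CH3:14])[CH2:11]c2ccccc2)=[O:12])=CC1(C)C`. Coordinates and energies come from the neural network potential OrbMol v2. Read at the moving part, the two drawings share a plan. In each, a carbonyl carbon stands between a ring carbon and a nitrogen, and that nitrogen carries a methyl group and one further carbon chain. In case A the carbonyl carbon C9 sits on C1, a carbon of a pyrimidine ring lying between its two ring nitrogens, and N7 holds the methyl carbon C4 beside a propyl chain that starts at C6 and runs through C8 to C5. In case B the carbonyl carbon C15 sits on C13, an alkene carbon of a five-membered ring with one nitrogen, and N10 holds the methyl carbon C14 beside a benzyl group attached through C11. Beside C13 stands a ring carbon bearing two methyl groups, whereas the ring atoms beside C1 are both nitrogens. The step, each time, is a rotation about the bond from carbon to nitrogen of a tertiary amide. C6 and C4 of case A trade places: C6 is on the side of O2 in the form it leaves, C4 in the form it reaches. Counting starts at the starting minimum, in gas-phase electronic energy. The turn passes through a saddle point 20.9 kcal/mol above the start for case A. Each barrier comes from one starting conformer only. The end of case A lies 1.2 kcal/mol above the start, leaving a return barrier of case A of 19.7 kcal/mol. The dihedral angle O2-C9-N7-C6 of case A moves from about 0° through 62° at the transition state to about 170°. At the saddle point the torsion O2-C9-N7-C4 of case A comes to -71°; it is about 180° in the form it leaves and about -5° in the form it reaches. At the saddle point both groups on N7 of case A lean toward O2, one on each face of the carbonyl plane. C9-N7 of case A reads 1.42 Å at the saddle, against 1.35 Å in the form it leaves and 1.35 Å in the form it reaches. At the transition state the sum of the three bond angles at N7 of case A comes to about 340°; it is 360° in the form it leaves and 360° in the form it reaches. At the saddle point C9-O2 of case A comes to 1.20 Å; it is 1.22 Å in the form it leaves and 1.22 Å in the form it reaches. A turn about C9-C1 of case A comes with the motion; the departure from flat about C9-C1 of case A reads about 20° at the saddle point, against about 80° in the form it leaves and about 75° in the form it reaches. The group joined through C8-C6 of case A turns as well; the dihedral angle C5-C8-C6-N7 of case A reads 99° at the saddle point, against about 60° in the form it leaves and about 55° in the form it reaches. The potential was built to copy ωB97M-V/def2-TZVPD. The side of O12 of case B is held by C11 in the form it leaves and by C14 in the form it reaches. One transition state was located for each molecule, and others may exist. The second turn needs a 14.9 kcal/mol barrier for case B. The end of case B lies at 0.1 kcal/mol against the start, which counts as level. The dihedral angle O12-C15-N10-C14 of case B is about 170° in the form it leaves, 68° at the saddle and about 5° in the form it reaches. The torsion O12-C15-N10-C11 of case B reads -62° in the transition state, against about 5° in the form it leaves and about -165° in the form it reaches. At the saddle point C11 and C14 of case B straddle the carbonyl plane and lean toward O12. C15-N10 of case B moves from 1.36 Å through 1.44 Å at the saddle to 1.36 Å. At the transition state the total of the bond angles around N10 of case B comes to about 340°; it is 359° in the form it leaves and 359° in the form it reaches. At the transition state C15-O12 of case B comes to 1.21 Å; it is 1.22 Å in the form it leaves and 1.22 Å in the form it reaches. A turn about C15-C13 of case B comes with the motion; C15-C13 of case B is 1.49 Å in the form it leaves, 1.47 Å at the transition state and 1.49 Å in the form it reaches. The barrier of case A is 6.0 kcal/mol higher than that of case B. Away from the amide, case A also carries a second ring fused to the pyrimidine and a benzyl arm ending in a pyrrolidine. The molecules differ in more than the groups beside the axis.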